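Notes to self, starting with the bonds to make and break, labels as drawn: `C[Se@:4](=[O:2])[C@@:8](C)(Cc1c(F)c(F)c(F)c(F)c1F)[CH3:6]>>C[Se:4][OH:2].C[C:8](Cc1c(F)c(F)c(F)c(F)c1F)=[CH2:6]`. The step drawn here, read from left to right, is a selenoxide syn elimination. One bond is new on the product side, H6-O2, and two are gone, H6-C6 and C8-Se4. H6 passes from C6 to O2. C6-C8 rises to a double bond.

The left side is a single molecule. Se4 has three partners there: a methyl group, O2 through a double bond, and C8. C8 carries Se4, C6, a separate methyl group and a methylene bridge to a pentafluorophenyl ring. That ring has fluorine at all five positions open to it, and its sixth position holds the bridge. C6 is a methyl carbon as drawn, with H6 as one of its three hydrogens and C8 as its only carbon partner.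

The right side has two separate molecules. One contains Se4, bonded to its methyl group and, by a single bond, to O2. O2 carries the former H6, which makes a hydroxyl group on selenium. The other is an alkene with C6 as its terminal methylene. Its C8 bears a methyl group and the methylene bridge to the fluorinated ring, and selenium is absent from this molecule.

Each reaction energy is taken between the separate, relaxed molecules of the two sides; both levels are run on one set of geometries, from B3LYP-D3(BJ)/def2-SVP; electronic energies in the gas phase are used throughout. At M06-2X/def2-TZVP this step's reaction energy is 1.0 kcal/mol; at ωB97M-V/def2-TZVP it is 2.0 kcal/mol: the reaction energy shifts by +1.0 kcal/mol. Over 99 counted steps of this class, the shift has a median of +1.0 kcal/mol, eight of ten from +0.6 kcal/mol to +1.4 kcal/mol; this step is among those counted and lies inside that span. With a further step of this class in hand, add 1.0 kcal/mol to the value at M06-2X/def2-TZVP, and the result estimates its reaction energy at ωB97M-V/def2-TZVP; the margin is 0.4 kcal/mol (how far the span above reaches from its median); what the margin covers is the shift's spread among the counted steps, not the error of either level. Worked on this step, 1.0 kcal/mol plus 1.0 kcal/mol makes 2.0 kcal/mol: the value at ωB97M-V/def2-TZVP, to the tenth.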